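`N#CC[N:2]=[N+:3]=[N-:9].CO[C:4]#[CH:1]`

You have two bonds to make, N2-C1 and N9-C4, and you can find their atoms in this reaction: `N#CC[N:2]=[N+:3]=[N-:9].CO[C:4]#[CH:1]>>CO[c:4]1[n:9][n:3][n:2](CC#N)[cH:1]1`. As drawn, from left to right, this step is a 1,3-dipolar cycloaddition of an azide to an alkyne.

What are the two molecules? In `N#CC[N:2]=[N+:3]=[N-:9]` you see a chain of three nitrogens, N2, N3 and N9, with a formal positive charge on N3 and a formal negative charge on N9. N2 carries a methylene group, and that methylene group bears the cyano group. In `[CH:1]#[C:4]OC` you see C1 and C4 joined by a triple bond, with a hydrogen on C1 and a methoxy group on C4.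

Which atom finds which partner? N2, the nitrogen with the methylene group, bonds to C1, and the terminal N9 bonds to C4. What has to be broken? No pair of atoms comes apart as drawn: the triple bond C1-C4 becomes a ring bond, and the double bond N3-N9 becomes a ring bond as well. The product `CO[c:4]1[cH:1][n:2](CC#N)[n:3][n:9]1` has a five-membered ring that runs C4, N9, N3, N2, C1.

Each barrier stands above the separated molecules; all barriers rest on electronic energies from B3LYP-D3(BJ)/def2-SVP; the geometries are those optimised in the gas phase, and a solvent model enters by single-point energies on them. In a conductor-like polarizable continuum model of acetonitrile this step's barrier is 16.9 kcal/mol; in the SMD (solvation model based on density) continuum model of acetonitrile it is 15.3 kcal/mol: the change of model shifts the barrier by -1.6 kcal/mol. With 465 steps of this class counted, the median shift of the barrier is -1.1 kcal/mol; eight of ten lie between -1.3 kcal/mol and -0.8 kcal/mol; this step belongs to those counted and lies below that span. With a further step of the class in view, its barrier in the conductor-like model of acetonitrile less 1.1 kcal/mol stands for the one in the SMD model of acetonitrile; the margin that goes with the estimate is 0.3 kcal/mol, the farthest that the span runs from its median; the margin takes up the spread of the shift: how near a continuum model comes to a real solvent is another matter. For the step at hand, 16.9 kcal/mol less 1.1 kcal/mol gives 15.8 kcal/mol; in the SMD model of acetonitrile the calculation finds 15.3 kcal/mol; the gap, 0.5 kcal/mol, lies outside the margin; without the 1.1 kcal/mol of the rule the gap is 1.6 kcal/mol.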